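The step is `C[CH:1]1[NH:9][CH:2]1[C:4](N)=[O:7]>>C/[CH:1]=[N:9]\[CH:2]=[C:4](\N)[OH:7]`. The forecaster thought of it as a ring opening at the carbon-carbon bond of the three-membered ring, coupled to a proton shift from N9 to O7. What do the drawn structures say for certain? The reactant holds a ring of C1, C2 and N9; C1 carries a methyl group, C2 carries the amide group through C4, and H9 sits on N9. In the drawn product the ring is gone: O7-H9 forms, N9-H9 breaks and C2-C1 breaks, while C1-N9 rises to a double bond, C4-C2 rises to a double bond and C4-O7 drops to a single bond.

What could be reasoned from that alone? The forecaster reasoned that breaking C2-C1 by itself would give a high-energy species. It reasoned that sending H9 across to O7 in the same motion would spare the system that species. The forecaster argued that the amide carbonyl should take up the charge developing at C2, and that its oxygen should accept the proton. What would the climb be made of? The forecaster judged that the loss of a strong bond and a constrained proton transfer should make up the barrier. And what shape should the saddle point have? The forecaster reasoned that the proton would have to be moving already before C2 could support the developing charge. It expected C2-C1 to be stretched but still uncleaved, and expected N9-H9 to be elongated with the proton on its way to O7. The forecaster reasoned that both motions would be partly advanced and that the reaction would be neither strongly downhill nor strongly uphill. The forecaster concluded that the transition state would sit centrally on the path.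

Each of those claims needs a number, and each number needs a convention: energies are given in electronic energy at ωB97M-V/def2-TZVP//B3LYP-D3(BJ)/def2-SVP in the gas phase, unless something else is named, and a barrier is counted from the minimum at the reactant end of the path. How high does the step stand, and how much of that answer hangs on the functional? Keeping the structures of the saddle point and of the minima on both sides as B3LYP-D3(BJ)/def2-SVP gave them, the barrier in electronic energy above the minimum at the reactant end of the path in the gas phase is 62.3 kcal/mol at B3LYP-D3(BJ)/def2-SVP, 65.7 kcal/mol at M06-2X/def2-TZVP and 65.1 kcal/mol at ωB97M-V/def2-TZVP. The blind forecast of 52.0 kcal/mol for the barrier in electronic energy above the minimum at the reactant end of the path at ωB97M-V/def2-TZVP//B3LYP-D3(BJ)/def2-SVP in the gas phase was 13.1 kcal/mol too low. Where does the path end? It ends with a reaction energy in electronic energy between the minima at the two ends of the path at ωB97M-V/def2-TZVP//B3LYP-D3(BJ)/def2-SVP in the gas phase that comes to 18.5 kcal/mol. At this level, the reaction is more uphill than the forecaster expected.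

Now the geometry, bond by bond. Where has the proton got to at the saddle point? The path opens with an N9-H9 distance of 1.03 Å at the reactant end of the path and arrives at an N9-H9 distance of 1.78 Å at the transition state. The forecast of 1.25 Å for N9-H9 was 0.53 Å too short. The proton has to be placed from its other side too. The optimised structure has an O7-H9 distance of 1.02 Å, and the path closes with an O7-H9 distance of 0.97 Å at the product end of the path. And the ring bond itself? The path carries it from a C2-C1 distance of 1.50 Å at the reactant end of the path to a C2-C1 distance of 1.88 Å at the transition state. On that carbon-carbon distance, the forecast of 2.10 Å for C2-C1 was 0.22 Å too long.

Lengths alone leave open how far each bond has come, and that needs a second measure: bond orders are Wiberg bond orders in the IAO basis and charges are IAO charges, at B3LYP-D3(BJ)/def2-SVP. The saddle point carries an O7-H9 bond order of 0.69 at the transition state, an N9-H9 bond order of 0.16 and a C2-C1 bond order of 0.45. Measured against the ends of the path, O7-H9 stands at 82% of its change in bond order and N9-H9 stands at 83% of its change in bond order. C2-C1 stands at 54% of its change in bond order. Is this one event or a sequence? The path runs in one stage, and along the path N9-H9 and O7-H9 change together. Along the path C2-C1 lags behind N9-H9. The three forming and breaking bonds have made 73% of their change in bond order on average at the transition state. The same point has a synchronicity of 0.87 at the transition state. Where on the path, then, does the saddle point lie? The blind forecast that the transition state would be central does not hold: this is a late transition state.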